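Question: for the rearrangement `C/[C:7](=[N:5]\N)[C@@H:9](O)[CH:2]=O>>C/[C:7]([N:5](N)[CH:2]=O)=[CH:9]\O`, follow the changing bonds along the computed path and give the position of the transition state and the height of the barrier.

Answer. One bond has to be made and one has to be broken. C2-N5 forms, and C9-C2 breaks. C2 is the carbon of the formyl group. In the reactant `C/[C:7](=[N:5]\N)[C@@H:9](O)[CH:2]=O` it is attached to C9, the carbon that also carries the hydroxyl group. C9 is attached to C7, which bears a methyl group and is doubly bonded to N5. N5 in turn carries an amino group. In the product `C/[C:7]([N:5](N)[CH:2]=O)=[CH:9]\O` the formyl group stands on N5. The two bonds in between change as well. C9-C7 rises to a double bond, and C7-N5 drops to a single bond. The atoms C2, C9, C7 and N5 are linked in a chain in the reactant, so the new bond closes a ring at the transition state, and the reacting atoms form a ring of four atoms there. The formyl group thus moves from one end of a chain of three atoms to the other end.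

Three things are open. How are the two bonds to C2 placed against each other on the way across? Where on the path does the transition state lie? How high is the barrier?

Two conventions are needed for what comes next. Throughout this answer, bond orders are Wiberg bond orders in the IAO basis. Likewise, energies are given in electronic energy at B3LYP-D3(BJ)/def2-SVP in the gas phase, unless something else is named, and a barrier is counted from the minimum at the reactant end of the path.

The walk begins at the reactant end, and the thing to look at there is the distance from C2 to N5 beside the bond that still holds C2 on C9. In the calculation, 1% into the stretch of the path in which the bonds change, the electronic energy at B3LYP-D3(BJ)/def2-SVP in the gas phase stands at 9.9 kcal/mol above the minimum at the reactant end of the path; C2-N5 is 2.28 Å long (bond order 0.09), C9-C2 is 1.55 Å long (0.92).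

The next thing to look at is the place where each of the two bonds reaches its midpoint. For the new bond, C2-N5 is half changed at 46% of the stretch of the path in which the bonds change. For the old bond, C9-C2 is half changed at 60% of that stretch.

Now the top of the path can be located. On the same scale, the transition state comes at 63% of that stretch. As for the two bonds there, at the transition state, C2-N5 is further along than C9-C2. On the position, judged by how far the bond changes have come, the transition state is late. Is there a resting place anywhere between the two ends? The computed profile says that the path has a single stage.

Past the top, the thing to look at is again the pair of distances from C2, now with the formyl group on nitrogen. At the product end, 99% into the stretch of the path in which the bonds change, the electronic energy at B3LYP-D3(BJ)/def2-SVP in the gas phase stands at 29.0 kcal/mol above the minimum at the reactant end of the path; C2-N5 is 1.41 Å long (bond order 1.11), C9-C2 is 2.53 Å long (0.06).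

What remains is the height of the top itself. The path's own level yields a barrier of 50.3 kcal/mol in electronic energy above the minimum at the reactant end of the path at B3LYP-D3(BJ)/def2-SVP in the gas phase. A single-point energy on the same geometries yields a barrier of 54.6 kcal/mol in electronic energy above the minimum at the reactant end of the path at ωB97M-V/def2-TZVP//B3LYP-D3(BJ)/def2-SVP in the gas phase.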